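The groups at the reacting atoms can be read off the reaction as drawn: `COCC[C@:8]1([Cl:6])[N:5]=[N:7]1>>COCC[C:8][Cl:6].[N:5]#[N:7]`. As drawn, from left to right, this step is a loss of dinitrogen from a diazirine to a carbene. In the reactant, C8, N5 and N7 form a three-membered ring, with a double bond between N5 and N7. Neither nitrogen carries a substituent, and no atom of the reactant bears a formal charge. Beyond the two nitrogens, C8 bears the chlorine atom Cl6 and a methoxyethyl chain, whose two methylene groups separate C8 from the ether oxygen. One molecule gives two. The bonds C8-N5 and C8-N7 both break, and N5 and N7 leave as dinitrogen, in which N5-N7 is drawn as a triple bond. In the carbene, C8 is a divalent carbon bonded to Cl6 and to the chain, and it carries no hydrogen. The geometries are those optimised in the gas phase, and a solvent model enters by single-point energies on them; the zero of every barrier is the reactant at its lowest located minimum; barriers are told in electronic energy, at B3LYP-D3(BJ)/def2-SVP. The barrier of this step is 33.7 kcal/mol in a conductor-like polarizable continuum model of acetonitrile, 34.9 kcal/mol in the SMD (solvation model based on density) continuum model of acetonitrile: a change of +1.2 kcal/mol. Looking at all 105 counted steps of this class, the median of the shifts is +0.6 kcal/mol, and +0.1 kcal/mol to +1.0 kcal/mol is the span of eight in ten; this step belongs to those counted and lies above that span. As for a further step of this class, the barrier in the SMD model of acetonitrile is estimated as the one in the conductor-like model of acetonitrile plus 0.6 kcal/mol, the margin being 0.5 kcal/mol (so far does the span reach from its median); no error of a continuum model is in that margin, only the spread of the shift; the margin of this class is larger than half of its median shift (0.5 kcal/mol against 0.6 kcal/mol): in eight of ten counted steps the barrier shifts the same way, by +0.1 kcal/mol at one end and +1.0 kcal/mol at the other. Taking this step as the case, 33.7 kcal/mol plus 0.6 kcal/mol is 34.3 kcal/mol, beside 34.9 kcal/mol computed in the SMD model of acetonitrile; the gap, 0.6 kcal/mol, lies outside the margin; had nothing been added, 1.2 kcal/mol would lie between the two.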